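What does it take for this open chain to close, `C/[N:7]=[C:3](\c1ccc(-c2ccc(Cl)cc2)cc1)[N:6]=[N+:9]=[N-:2]>>C[n:7]1[c:3](-c2ccc(-c3ccc(Cl)cc3)cc2)[n:6][n:9][n:2]1`, and how high is the barrier?

On seeing these structures, the forecaster thought of five atoms and six electrons closing as one conjugated chain, with the lone pair on N7 in the count. The step drawn here, read from left to right, is an azide-tetrazole ring closure.

Let us read the drawing slowly, atom by atom. N7 carries the methyl group and is double-bonded to C3. C3 also carries the aryl group, whose far ring bears the chlorine. N6 joins C3 to the chain N6, N9, N2, with a formal plus charge on N9 and a formal minus charge on N2. N2 has no bond to N7 in the reactant as drawn. In the product N7-N2 forms. The product as drawn holds a five-membered ring, with the methyl group and the aryl group on it as substituents.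

Now to the road from that drawing to a barrier. The forecaster reasoned that the drawn arrangement about the carbon-nitrogen double bond would place the lone pair of N7 on the side of the azide arm. A rotation about C3-N6 and a bend of the azide should then be all that is needed to swing N2 toward N7. The forecaster argued that the main cost would be the bending of the azide and the loss of its own stabilisation. The forecaster assumed that the gain from the new ring would come mostly past the transition state. It expected the barrier to be set by that cost. The new bond N7-N2 would still be long at the transition state, roughly midway between the open form and the short bond of the ring. The forecaster concluded that the transition state would be central.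

Now we may open the calculation. The saddle point it locates has a single imaginary frequency of 283i cm-1. Along the reaction coordinate, the path runs in one stage. Before any energy, one convention: the level is ωB97M-V/def2-TZVP//B3LYP-D3(BJ)/def2-SVP in the gas phase and the energies are given in free energy (harmonic, 1 M), unless something else is named; a barrier is counted from the minimum at the reactant end of the path. For the height of this closure, the calculation gives a barrier of 14.2 kcal/mol in free energy (harmonic, 1 M) above the minimum at the reactant end of the path at ωB97M-V/def2-TZVP//B3LYP-D3(BJ)/def2-SVP in the gas phase. The blind forecast of 21.0 kcal/mol for the barrier in free energy (harmonic, 1 M) above the minimum at the reactant end of the path at ωB97M-V/def2-TZVP//B3LYP-D3(BJ)/def2-SVP in the gas phase came out 6.8 kcal/mol too high. The balance of the step comes out as a reaction energy of -20.8 kcal/mol in free energy (harmonic, 1 M) between the minima at the two ends of the path at ωB97M-V/def2-TZVP//B3LYP-D3(BJ)/def2-SVP in the gas phase.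

For bonds and charges, the charges are IAO charges and the bond orders are of Wiberg's kind, in the IAO basis, at B3LYP-D3(BJ)/def2-SVP. The optimised transition state has N7-N2 at 2.20 Å at the transition state. The forecast of 2.05 Å for N7-N2 came out 0.15 Å too short, which counts as a hit. The closed ring has N7-N2 at 1.35 Å at the product end of the path.

Now the charges on the two ends of the new bond. The calculation places a charge of -0.32 e on N7 at the reactant end of the path beside a charge of -0.25 e on N7 at the transition state. At the other end stands a charge of -0.13 e on N2 at the reactant end of the path beside a charge of -0.08 e on N2 at the transition state.

Last, how far the bonds have come. The new bond appears as N7-N2 with a bond order of 0.32, next to N9-N2 with a bond order of 2.21. The chain around it has N7-C3 with a bond order of 1.73 and C3-N6 with a bond order of 1.08. N7-N2 has made 23% of its change in bond order. As for the look of the saddle point, the blind forecast that the transition state would be central does not hold: this is an early transition state.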